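`CC(=O)[C:3](/[CH:2]=[CH:5]\[CH:9]=[CH2:7])=[CH2:6]`

Start with what you can read off the structures as drawn. An acetyl group sits on C3, and it is the one substituent on the six reacting carbons. C6 and C7 are methylene ends, each bearing two hydrogens, and C2, C5 and C9 each bear one hydrogen. The reaction, with its reacting atoms labelled, runs `CC(=O)[C:3](/[CH:2]=[CH:5]\[CH:9]=[CH2:7])=[CH2:6]>>CC(=O)[C:3]1=[CH:2][CH:5]=[CH:9][CH2:7][CH2:6]1`. As drawn, from left to right, this step is a 6 pi electrocyclic ring closure.

What is the reactant, then? It is an open chain of six carbons, and read along it you pass C6, C3, C2, C5, C9 and C7. Three double bonds alternate with two single bonds along that chain: C3-C6, C5-C2 and C7-C9 are the double bonds, and C2-C3 and C9-C5 are the single bonds. The middle double bond, C5-C2, is drawn cis. Where does the acetyl group stand? Its carbonyl carbon is bonded to C3, an inner carbon of the chain, with the methylene end C6 on one side and C2 on the other. Its own carbon-oxygen double bond lies outside the six reacting atoms.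

Which bonds change? One new bond joins the two ends of the chain: C7-C6 forms. C3-C6 drops to a single bond, C5-C2 drops to a single bond, and C7-C9 drops to a single bond. C2-C3 rises to a double bond, and C9-C5 rises to a double bond.

What is new in the product? It has a six-membered carbon ring with two double bonds, and C6 and C7 are now neighbouring ring methylene carbons. The acetyl group stays on C3, which is now a ring carbon of a double bond.

Counted from the reactant at its lowest located minimum: electronic energies, gas phase, geometries from B3LYP-D3(BJ)/def2-SVP throughout. This step's barrier reads 24.0 kcal/mol at B3LYP/def2-SVP and 22.3 kcal/mol at B3LYP-D3(BJ)/def2-SVP, a move by -1.7 kcal/mol. Of its class 171 steps are computed alike: for them that move has a median of -1.5 kcal/mol, and eight of ten lie between -3.3 kcal/mol and -1.0 kcal/mol: this step lies inside that span. In eight of ten or more of these steps the class's median, added to the barrier at B3LYP/def2-SVP, gave the barrier at B3LYP-D3(BJ)/def2-SVP to within 1.8 kcal/mol: on a next step of the class computed alike allow for that much. On this step itself 24.0 kcal/mol with the median added gives 22.5 kcal/mol, 0.2 kcal/mol from the 22.3 kcal/mol at B3LYP-D3(BJ)/def2-SVP: within that allowance; without the median added the miss is 1.7 kcal/mol; this step is itself among the 171 steps counted.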